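`Fc1ccccc1[C:1]#[N+:7][S-:2].C[C:4](C=O)=[CH2:9]`

Two bonds have to be made, C1-C9 and S2-C4, in the reaction `Fc1ccccc1[C:1]#[N+:7][S-:2].C[C:4](C=O)=[CH2:9]>>C[C@@:4]1(C=O)[S:2][N:7]=[C:1](c2ccccc2F)[CH2:9]1`. The step drawn here, read from left to right, is a 1,3-dipolar cycloaddition of a nitrile sulfide to an alkene.

The left side holds two molecules. The nitrile sulfide `Fc1ccccc1[C:1]#[N+:7][S-:2]` contains a chain of three atoms, C1, N7 and S2: C1 is triply bonded to N7, N7 bears a formal positive charge, and the terminal S2 bears a formal negative charge. C1 also carries an ortho-fluorophenyl group, with the fluorine on the ring carbon next to the one attached to C1. The alkene `[CH2:9]=[C:4](C)C=O` has its double bond between C9 and C4. C9 is a methylene end with two hydrogens, and C4 carries a methyl group and a formyl group.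

The right side holds one molecule, `C[C@:4]1(C=O)[CH2:9][C:1](c2ccccc2F)=[N:7][S:2]1`, and every atom of both reactants stands in it. Its core is a five-membered ring of one sulfur, one nitrogen and three carbons. The new bonds join C1 to the methylene end C9, and S2 to C4, the alkene carbon with the methyl and formyl groups. Read from sulfur, the ring runs S2, N7, C1, C9, C4 and closes back on S2, with a double bond between N7 and C1.

No bond is drawn as broken outright. C9-C4 drops to a single bond, and C1-N7 is triple on the left and double on the right. The product carries no formal charges. C4 is a stereocentre, with S2, C9, the methyl group and the formyl group around it, and the drawing gives one configuration there.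

Each reaction energy is taken between the separate, relaxed molecules of the two sides; the energies are electronic, in the gas phase; the geometries come from B3LYP-D3(BJ)/def2-SVP and stay the same at both levels. For this step the calculation gives a reaction energy of -41.7 kcal/mol at B3LYP-D3(BJ)/def2-SVP and of -49.7 kcal/mol at ωB97M-V/def2-TZVP, a shift of -8.0 kcal/mol. In this class, with 792 steps counted, the median shift is -7.6 kcal/mol and eight of ten fall between -9.4 kcal/mol and -6.3 kcal/mol; this step, one of those counted, lies inside that span. For a further step of this class, the class's rule gives that step's reaction energy at ωB97M-V/def2-TZVP as the one at B3LYP-D3(BJ)/def2-SVP less 7.6 kcal/mol, allowing 1.8 kcal/mol, that span's farthest reach from its median; the margin is on the shift between the two levels alone, not on how accurate either level is. Worked on this step, -41.7 kcal/mol less 7.6 kcal/mol makes -49.3 kcal/mol, where ωB97M-V/def2-TZVP gives -49.7 kcal/mol, 0.4 kcal/mol away, inside the margin.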